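In `CC1(O)C[CH2:7][CH2:5][N:4]1N>>[H]/[C-:5]=[N+:4](\N)C(C)(O)C[CH3:7]`, N4 carries an amino group, and the ring carbon bonded to N4 carries a methyl group and a hydroxyl group. The steps of one class all share one pattern of changing bonds between the same elements; in this step a carbon-hydrogen bond forms, a carbon-carbon bond breaks, a carbon-hydrogen bond breaks and a carbon-nitrogen single bond becomes a double bond; the members are steps that start from one molecule, taken from two public data sets and computed anew. The class takes in which changing bonds share an atom and leaves out all else in a structure; in size the members go up to 10 non-hydrogen atoms. The reactant is a saturated five-membered ring built from N4 and four carbon atoms. C5 is the ring methylene carbon bonded to N4, and it carries H5 and one further hydrogen. C7, also a methylene carbon, links C5 to an unlabelled methylene group, which closes the ring at the carbon bearing the methyl and hydroxyl groups. H5 passes from C5 to C7: C5-H5 breaks and C7-H5 forms. C5-C7 breaks in the same step, and this opens the ring. C5-N4 rises to a double bond. The product is an open chain in which C7 is the methyl carbon of a new ethyl group on the carbon bearing the hydroxyl group. C5 now bears one hydrogen and a formal negative charge, and N4 bears a formal positive charge. Gas phase, electronic energies, barriers from the minimum at the reactant end of the path; the geometries come from B3LYP-D3(BJ)/def2-SVP. 67.6 kcal/mol at B3LYP-D3(BJ)/def2-SVP, 76.1 kcal/mol at ωB97M-V/def2-TZVP: this step's barrier moves by +8.5 kcal/mol between the two. Over 94 steps of the class, computed alike, that change has a median of +5.3 kcal/mol; its middle eight tenths run from +0.8 kcal/mol to +9.3 kcal/mol: this step lies inside that span. The barrier at B3LYP-D3(BJ)/def2-SVP with the class's median added came within 4.5 kcal/mol of the barrier at ωB97M-V/def2-TZVP in eight of ten or more of these steps: allow for as much on a next step of the class. Taken as it is, this step's barrier at B3LYP-D3(BJ)/def2-SVP misses the one at ωB97M-V/def2-TZVP by 8.5 kcal/mol; the class's median added gives a sum of 72.9 kcal/mol, 3.2 kcal/mol away: within the allowance. The 94 steps counted include this step.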